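Notes on `C[C:6]1(C)[S:4][CH:7]=[CH:8][CH:5]=[C:2]1c1ccccc1Cl>>C[C:6](C)=[C:2](c1ccccc1Cl)/[CH:5]=[CH:8]\[CH:7]=[S:4]`, starting at the reacting atoms. C6 is a saturated ring carbon with two methyl groups, bonded to S4 and C2. C2 sits next door and carries a phenyl ring with a chlorine ortho to the point of attachment. The step drawn here, read from left to right, is a six-electron ring opening of a 2H-thiopyran, in which the bond from sulfur to the saturated ring carbon breaks, to an open-chain thiocarbonyl compound with a cis middle double bond.

The reactant is a six-membered ring with sulfur as its one heteroatom. The remaining ring atoms are C7, C8 and C5, each with one hydrogen. Its two drawn double bonds are C8-C7 and C2-C5, linked through C5-C8, which is drawn as a single bond. S4 has two neighbours here, C6 and C7.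

Now the changes. S4-C6 breaks, and the ring opens to a chain running C6, C2, C5, C8, C7, S4. S4-C7 rises to a double bond: sulfur is now terminal with C7 as its one neighbour, and C7 bears one hydrogen. C6-C2 rises to a double bond, giving an alkene with two methyl groups on C6 and the chlorophenyl group on C2. C5-C8 rises to a double bond, drawn cis. C2-C5 drops to a single bond, and C8-C7 drops to a single bond.

Counted from the reactant at its lowest located minimum: electronic energies, gas phase, geometries from B3LYP-D3(BJ)/def2-SVP throughout. 21.7 kcal/mol at B3LYP-D3(BJ)/def2-SVP, 22.1 kcal/mol at B3LYP-D3(BJ)/def2-TZVP: this step's barrier moves by +0.4 kcal/mol between the two. That move has a median of +0.3 kcal/mol in its class (290 steps computed alike) and runs from +0.1 kcal/mol to +0.7 kcal/mol in eight of ten: this step lies inside that span. The class's median move, +0.3 kcal/mol, is slight, and the allowance is what counts; for a next step of this class computed alike, add the class's median to its barrier at B3LYP-D3(BJ)/def2-SVP and allow 0.4 kcal/mol either way for the barrier at B3LYP-D3(BJ)/def2-TZVP: in eight of ten cases or more a counted step stayed within the allowance. Taken as it is, this step's barrier at B3LYP-D3(BJ)/def2-SVP misses the one at B3LYP-D3(BJ)/def2-TZVP by 0.4 kcal/mol; once the median is added the distance is 0.1 kcal/mol (the sum: 22.0 kcal/mol): within the allowance. The 290 steps counted include this step. This step's barrier is better taken from ωB97M-V/def2-TZVP, which on the same geometries gives 30.0 kcal/mol.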